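Let me start with what is drawn. The reaction is `O=C[C:1]#[N+:8][S-:6].C[C:2](c1cccnc1)=[CH2:9]>>C[C@:2]1(c2cccnc2)[C:1](C=O)=[N:8][S:6][CH2:9]1`. In the left-hand molecule, C1 carries a formyl group and a triple bond to N8. N8 is bonded to S6. N8 bears a formal plus charge and S6 a formal minus charge. In the other molecule, C2 carries a methyl group and a pyridine ring and is double-bonded to C9. C9 is a methylene end with two hydrogens.

The step drawn here, read from left to right, is a 1,3-dipolar cycloaddition of a nitrile sulfide to an alkene.

Now I go through the bonds. Two bonds form: C1-C2 and S6-C9. C1-N8 is drawn as a triple bond on the left and as a double bond on the right. C2-C9 drops to a single bond. I walk around the product: C1, C2, C9, S6, N8, and back to C1. That makes a ring of five atoms. The formyl group stays on C1, and the methyl group and the pyridine ring stay on C2. The formal charges are gone from the drawn product.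

That settles the connections. The energies cannot be read from a drawing, so I write down what is open. How high is the saddle point? How far apart are the two sides of the step? And how far do these numbers differ from one level to another?

I begin with the level of the structures. The saddle point and the minima on both sides were optimised at B3LYP-D3(BJ)/def2-SVP. Every other level here is a single point on those structures. First the convention: the level is B3LYP-D3(BJ)/def2-SVP in the gas phase and the energies are given in electronic energy, unless something else is named; a barrier is counted from the separated molecules.

For the climb to the saddle point, the calculation has a barrier of 1.4 kcal/mol in electronic energy above the separated molecules at B3LYP-D3(BJ)/def2-SVP in the gas phase. The same saddle point carries a barrier of 10.9 kcal/mol in electronic energy above the complex of the two partners at B3LYP-D3(BJ)/def2-SVP in the gas phase. Counted from the complex of the two partners the barrier in electronic energy at B3LYP-D3(BJ)/def2-SVP in the gas phase is 9.5 kcal/mol higher than counted from the separated molecules. Keep basis-set superposition in mind: with a double-zeta basis, partners that sit close use each other's basis functions, so the complex and the saddle point both come out a few kcal/mol too low relative to the separated molecules.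

What about the far side of the step? For the whole step I note a reaction energy in electronic energy between the separate, relaxed molecules of the two sides at B3LYP-D3(BJ)/def2-SVP in the gas phase that comes to -46.8 kcal/mol.

Now I keep the structures and change the level. The saddle point now carries a barrier of 5.6 kcal/mol in electronic energy above the separated molecules at M06-2X/6-31G(d)//B3LYP-D3(BJ)/def2-SVP in the gas phase. The whole step carries a reaction energy in electronic energy between the separate, relaxed molecules of the two sides at M06-2X/6-31G(d)//B3LYP-D3(BJ)/def2-SVP in the gas phase that comes to -54.0 kcal/mol. Going from B3LYP-D3(BJ)/def2-SVP to M06-2X/6-31G(d)//B3LYP-D3(BJ)/def2-SVP, in electronic energy in the gas phase, raises the barrier, counted from the separated molecules, by 4.1 kcal/mol.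

One more level remains. Here the saddle point carries a barrier of 3.9 kcal/mol in electronic energy above the separated molecules at PBE0-D3(BJ)/def2-TZVP//B3LYP-D3(BJ)/def2-SVP in the gas phase. For the whole step I write down a reaction energy in electronic energy between the separate, relaxed molecules of the two sides at PBE0-D3(BJ)/def2-TZVP//B3LYP-D3(BJ)/def2-SVP in the gas phase that comes to -54.1 kcal/mol. Going from B3LYP-D3(BJ)/def2-SVP to PBE0-D3(BJ)/def2-TZVP//B3LYP-D3(BJ)/def2-SVP, in electronic energy in the gas phase, raises the barrier, counted from the separated molecules, by 2.5 kcal/mol.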